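Look at the groups on the reacting atoms in `CC[C@@H:3](CC(C)C)[C:4](=O)[CH:5]=[N+:6]=[N-:1]>>CC[C@@H:3](CC(C)C)[CH:5]=[C:4]=O.[N:6]#[N:1]`. Start with C3 in `CC[C@@H:3](CC(C)C)[C:4](=O)[CH:5]=[N+:6]=[N-:1]`. What does it carry? One hydrogen, an ethyl group, an isobutyl group and C4, and the drawing gives it a defined configuration. C4 stands next to it: a carbonyl carbon, doubly bonded to its oxygen and joined on its other two sides to C3 and C5. And C5? It carries one hydrogen and the diazo group, with C5 doubly bonded to N6 and N6 doubly bonded to N1. You see a formal plus charge on N6 and a formal minus charge on N1. The reactant is therefore a diazo ketone, with the branched alkyl part attached at the carbonyl carbon and a hydrogen on the diazo carbon.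

As drawn, from left to right, this step is a Wolff rearrangement.

Now turn to the right-hand side. You find two molecules there: `CC[C@H:3]([CH:5]=[C:4]=O)CC(C)C` and `[N:6]#[N:1]`, the second being dinitrogen. Which bonds have to change to get from left to right? You can count them off the drawings. One bond forms: C3-C5 is new. Two bonds break: C3-C4 is lost, and C5-N6 breaks, which leaves N6 and N1 as a molecule of their own. C4-C5, a single bond in the reactant, rises to a double bond. N6-N1, drawn double in the reactant, is drawn triple in dinitrogen.

What has become of the carbon skeleton? C3 now stands on C5, still with its hydrogen, its ethyl group and its isobutyl group. C5 keeps its hydrogen. C4 keeps its oxygen and has lost C3, so C4 is bonded to C5 and to the oxygen alone, by two double bonds: that is the ketene end of the product. Neither product carries a formal charge. And the side chains? No bond inside the ethyl or the isobutyl group changes in the drawing, so all five changes lie among C3, C4, C5, N6 and N1.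

Energies are electronic, at B3LYP-D3(BJ)/def2-SVP in the gas phase, counted from the minimum at the reactant end of the path; how far a bond has come means the share made of its change in Wiberg bond order between the path's two ends. This step's barrier is 41.8 kcal/mol and its reaction energy -22.6 kcal/mol. At the saddle point C3-C5 measures 2.25 Å (bond order 0.17), C3-C4 measures 1.61 Å (bond order 0.77) and C5-N6 measures 2.09 Å (bond order 0.27). At the saddle point the three forming and breaking bonds have come 39% of their way on the mean; its class, 90 steps computed alike, has a median of 40%, with eight of ten from 39% to 41%: this step lies at the lower edge of that span, within a point of its end. Of these steps the half with a reaction energy of -23.2 kcal/mol or under has its saddle points at a median of 40%, the other half at 40%: within a point of each other: in this class the two halves do not part; this step is of the less downhill half. Its class beside two others computed alike, in the order of their median reaction energies; each gives that median and the median of how far the bonds have come at the saddle points: a 1,3-dipolar cycloaddition of a nitrone to an alkyne, 223 steps: -43.3 kcal/mol, 31%; this step's class, 90 steps: -23.2 kcal/mol, 40%; a [1,5]-sigmatropic shift of a silyl group around a cyclopentadiene ring, 152 steps: +1.4 kcal/mol, 51%. Within one point of the median of this step's class: there lie eight of ten or more of its steps, and so much a next step of the class has to allow for. On the same geometries the more reliable ωB97M-V/def2-TZVP gives this step a barrier of 33.7 kcal/mol and a reaction energy of -32.7 kcal/mol. At ωB97M-V/def2-TZVP the median reaction energy for this step's class would be about -33 kcal/mol in place of -23.2 kcal/mol.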